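In `Cl[C:7]1=[CH:4]C[CH:1]=[CH:3]1` a chlorine atom sits on C7, directly next to C4, while C4 and C1 are the two ring carbons joined through a methylene group; C3 carries only hydrogen. In `C/[N:9]=[CH:8]/c1cccnc1` a methyl group sits on N9 and a pyridine ring on C8. The step as drawn is `Cl[C:7]1=[CH:4]C[CH:1]=[CH:3]1.C/[N:9]=[CH:8]/c1cccnc1>>C[N:9]1[C@H:1]2C[C@H:4]([C:7](Cl)=[CH:3]2)[C@@H:8]1c1cccnc1`. As drawn, from left to right, this step is a hetero-Diels-Alder reaction of a diene with a heterodienophile. Two new bonds, C4-C8 and C1-N9, join the two molecules. C8-N9, C4-C7 and C3-C1 each drop to a single bond, and C7-C3 rises to a double bond that carries the chlorine. At the transition state the reacting atoms form a ring of six atoms, and its shape is endo. How high is the barrier of this step, and how does that figure depend on the kind of energy and on the method applied to the same structures?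

What follows is electronic energy at ωB97M-V/def2-TZVP on geometries from B3LYP-D3(BJ)/def2-SVP in the gas phase, with each barrier counted from the separated molecules, wherever nothing else is named. The saddle point carries a barrier of 25.0 kcal/mol at ωB97M-V/def2-TZVP//B3LYP-D3(BJ)/def2-SVP in the gas phase, in electronic energy, above the separated molecules. The first correction leads to a barrier of 26.8 kcal/mol at ωB97M-V/def2-TZVP//B3LYP-D3(BJ)/def2-SVP in the gas phase, in electronic energy with zero-point energy, above the separated molecules. Next comes a barrier of 26.0 kcal/mol at ωB97M-V/def2-TZVP//B3LYP-D3(BJ)/def2-SVP in the gas phase, in enthalpy, above the separated molecules. The free energy of activation is the difference in Gibbs free energy between the saddle point and the reactants at a stated temperature and standard state, the quantity that enters the rate constant. For this step the calculation arrives at a barrier of 40.8 kcal/mol at ωB97M-V/def2-TZVP//B3LYP-D3(BJ)/def2-SVP in the gas phase, in free energy (harmonic, 1 atm), above the separated molecules. The low modes come next, with a barrier of 41.4 kcal/mol at ωB97M-V/def2-TZVP//B3LYP-D3(BJ)/def2-SVP in the gas phase, in free energy (low modes after Grimme, 1 atm), above the separated molecules. A change of standard state then leads to a barrier of 38.9 kcal/mol at ωB97M-V/def2-TZVP//B3LYP-D3(BJ)/def2-SVP in the gas phase, in free energy (harmonic, 1 M), above the separated molecules. With the low modes treated as before, the same change leads to a barrier of 39.5 kcal/mol at ωB97M-V/def2-TZVP//B3LYP-D3(BJ)/def2-SVP in the gas phase, in free energy (low modes after Grimme, 1 M), above the separated molecules.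

The geometries can also stay fixed while the method changes. Level after level on the same structures (the saddle point and the minima on both sides, from B3LYP-D3(BJ)/def2-SVP), the barrier in electronic energy above the separated molecules in the gas phase reads 18.3 kcal/mol at B3LYP-D3(BJ)/def2-SVP, 23.8 kcal/mol at B3LYP-D3(BJ)/def2-TZVP, 21.7 kcal/mol at M06-2X/6-31G(d), 25.2 kcal/mol at ωB97X-D/6-311+G(d,p) and 25.0 kcal/mol at ωB97M-V/def2-TZVP. The gaps to the geometry's own level can be taken one by one. Set against B3LYP-D3(BJ)/def2-SVP, B3LYP-D3(BJ)/def2-TZVP//B3LYP-D3(BJ)/def2-SVP raises the barrier, counted from the separated molecules, by 5.5 kcal/mol; both barriers are in electronic energy in the gas phase. Likewise, set against B3LYP-D3(BJ)/def2-SVP, M06-2X/6-31G(d)//B3LYP-D3(BJ)/def2-SVP raises the barrier, counted from the separated molecules, by 3.4 kcal/mol; both barriers are in electronic energy in the gas phase. In the same way, set against B3LYP-D3(BJ)/def2-SVP, ωB97X-D/6-311+G(d,p)//B3LYP-D3(BJ)/def2-SVP raises the barrier, counted from the separated molecules, by 6.9 kcal/mol; both barriers are in electronic energy in the gas phase.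

The step ends in the bridged product `CN1[C@@H]2C=C(Cl)[C@@H](C2)[C@@H]1c1cccnc1`. The path closes with a -10.4 kcal/mol reaction energy at ωB97M-V/def2-TZVP//B3LYP-D3(BJ)/def2-SVP in the gas phase, in electronic energy, between the minima at the two ends of the path. The geometry's own level has a -6.3 kcal/mol reaction energy at B3LYP-D3(BJ)/def2-SVP in the gas phase, in electronic energy, between the minima at the two ends of the path.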